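`COC(=O)[c:7]1o[cH:4][cH:9][cH:1]1.C/[N:2]=[CH:6]/c1ccoc1`

How much does the barrier of this step depend on the level of theory?

Start with the ring of six reacting atoms at the saddle point: C7, C1, C9 and C4 come from the ring of the ester, N2 and C6 from the imine, and the shape of this transition state is exo. Here is the step as drawn: `COC(=O)[c:7]1o[cH:4][cH:9][cH:1]1.C/[N:2]=[CH:6]/c1ccoc1>>COC(=O)[C@:7]12O[C@H:4]([CH:9]=[CH:1]1)[N:2](C)[C@H:6]2c1ccoc1`. As drawn, from left to right, this step is a hetero-Diels-Alder reaction of a diene with a heterodienophile.

Now read the structures. C7 carries the ester group, C6 carries the second oxygen-containing ring, and N2 carries a methyl group. C7-C6 forms and C4-N2 forms, so two new bonds join the molecules. C1-C9 rises to a double bond. C7-C1 and C9-C4 each drop to a single bond, and so does C6-N2. The ring oxygen stays bonded to C7 and C4 and bridges them in the product.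

The saddle point and the minima on both sides were optimised at B3LYP-D3(BJ)/def2-SVP in the gas phase, and each further level here is a single point on those geometries. That leaves two questions for you. How high does the barrier stand at each level? And how far apart are those numbers?

For what comes next, unless the sentence names something else, read every energy as electronic energy at B3LYP-D3(BJ)/def2-SVP in the gas phase and every barrier as measured from the separated molecules. On the geometry's own level, the calculation finds a 23.6 kcal/mol barrier above the separated molecules, in electronic energy at B3LYP-D3(BJ)/def2-SVP in the gas phase. A single point with a second functional on the same basis set brings a 19.9 kcal/mol barrier above the separated molecules, in electronic energy at PBE0-D3(BJ)/def2-SVP//B3LYP-D3(BJ)/def2-SVP in the gas phase. A single point with a different functional and a different basis set yields a 30.9 kcal/mol barrier above the separated molecules, in electronic energy at ωB97X-D/def2-TZVP//B3LYP-D3(BJ)/def2-SVP in the gas phase.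

What separates the two sides of the step? The geometry's own level returns a reaction energy that comes to 6.4 kcal/mol between the separate, relaxed molecules of the two sides, in electronic energy at B3LYP-D3(BJ)/def2-SVP in the gas phase. The single point on the same basis set returns a reaction energy that comes to -2.3 kcal/mol between the separate, relaxed molecules of the two sides, in electronic energy at PBE0-D3(BJ)/def2-SVP//B3LYP-D3(BJ)/def2-SVP in the gas phase. The single point on the other basis set returns a reaction energy that comes to 5.0 kcal/mol between the separate, relaxed molecules of the two sides, in electronic energy at ωB97X-D/def2-TZVP//B3LYP-D3(BJ)/def2-SVP in the gas phase.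

Now take the barriers again, level by level, in the same order, and you have the answer to your question. Set against B3LYP-D3(BJ)/def2-SVP, PBE0-D3(BJ)/def2-SVP//B3LYP-D3(BJ)/def2-SVP lowers the barrier, counted from the separated molecules, by 3.7 kcal/mol; both barriers are in electronic energy in the gas phase. For the remaining level, set against B3LYP-D3(BJ)/def2-SVP, ωB97X-D/def2-TZVP//B3LYP-D3(BJ)/def2-SVP raises the barrier, counted from the separated molecules, by 7.3 kcal/mol; both barriers are in electronic energy in the gas phase.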